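`C=CC[N+:5](=[CH2:9])[O-:4].C/[CH:6]=[CH:2]/C(F)(F)F`

I start with the drawing. The nitrone `C=CC[N+:5](=[CH2:9])[O-:4]` carries an allyl group on N5, its carbon C9 is a bare methylene end, and O4 carries the formal negative charge. The alkene partner has two reacting carbons, C2 and C6. C6 bears a methyl group in both members. C2 bears the group I vary: trifluoromethyl in `C/[CH:6]=[CH:2]/C(F)(F)F`, methoxy in `C/[CH:6]=[CH:2]/OC`. C9-C2 and O4-C6 must form. The reacting atoms close a ring of five atoms, exo in both members. Endo and exo go by the alkene's methyl group here, and not by its trifluoromethyl or ether group. I commit to that reading: the change stands directly on an atom that gains a bond.

What should this one group do? The forecaster reasoned that the methoxy group would make its alkene electron-rich. It reasoned that the natural pairing there would put C9 on C6 and O4 on C2 and that the drawn bonds would go against it. It expected positive character to land on the methyl-bearing carbon and to cost energy. For the trifluoromethyl group the forecaster expected an electron-poor alkene whose natural pairing would be the drawn one. The forecaster thought negative character at C2 would be stabilised by that group. The forecaster concluded that the trifluoromethyl member would have the lower barrier and guessed a size for the gap.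

Energies are given in electronic energy at ωB97M-V/def2-TZVP//B3LYP-D3(BJ)/def2-SVP in the gas phase, unless something else is named, and a barrier is counted from the separated molecules. On the order of the two members, the blind forecast that the trifluoromethyl member would have the lower barrier holds: the barrier in electronic energy above the separated molecules at ωB97M-V/def2-TZVP//B3LYP-D3(BJ)/def2-SVP in the gas phase for the methoxy member, 14.9 kcal/mol, is higher than that for the trifluoromethyl member, 7.4 kcal/mol. The blind forecast of 3.0 kcal/mol for the gap by which the trifluoromethyl member would lie below the other, both barriers taken in electronic energy above the separated molecules at ωB97M-V/def2-TZVP//B3LYP-D3(BJ)/def2-SVP in the gas phase, came out 4.5 kcal/mol too small. I pin down the difference now. The barrier in electronic energy above the separated molecules at ωB97M-V/def2-TZVP//B3LYP-D3(BJ)/def2-SVP in the gas phase of the trifluoromethyl member lies 7.5 kcal/mol below that of the methoxy member.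

Next I go to the transition states, bond by bond. The bond orders are of Wiberg's kind, in the IAO basis, at B3LYP-D3(BJ)/def2-SVP. The group stands on C2. The bond to ask about next is C9-C2, then O4-C6. The two members are about the same in the mean share of their change in bond order that the two forming bonds have made, the share of its change in bond order that C9-C2 has made and the share of its change in bond order that O4-C6 has made, all at the transition state. I turn to the trifluoromethyl member and its own pair of bonds. At the transition state of the trifluoromethyl member, O4-C6 and C9-C2 are about equally far along.

How evenly does each member move its two forming bonds? The synchronicity at the transition state of the methoxy member, 0.93, is smaller than that at the transition state of the trifluoromethyl member, 1.00. Where on the path do the two saddle points sit? The transition state is early in both members. And where does the step end, once the ring has closed? The reaction energy in electronic energy between the separate, relaxed molecules of the two sides at ωB97M-V/def2-TZVP//B3LYP-D3(BJ)/def2-SVP in the gas phase for the methoxy member, -34.7 kcal/mol, is higher than that for the trifluoromethyl member, -38.6 kcal/mol.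

One check remains, on the barriers from the method that supplied the geometries. The barrier in electronic energy above the separated molecules at B3LYP-D3(BJ)/def2-SVP in the gas phase for the trifluoromethyl member, 1.1 kcal/mol, is lower than that for the methoxy member, 9.2 kcal/mol.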